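What does it cost this molecule to come apart into the two products on the right of the arrow?

`Cc1ccc(c(N(c2c(-c3ccc4[nH]nc(C)c4c3)nc3cnc(cn23)N2CCN(C)CC2)[C:9](=[O:7])[O:6][C:8](C)(C)[CH3:1])c1)C>>n12cc(N3CCN(C)CC3)ncc2nc(-c2cc3c(n[nH]c3cc2)C)c1N([C:9](=[O:6])[OH:7])c1cc(C)ccc1C.[CH2:1]=[C:8](C)C`

Read left to right, the step is a loss of isobutene from a tert-butyl carbamate.

Which bonds have to change? Three are drawn as forming or breaking: O7-H1 forms, and O6-C8 and C1-H1 break. In the same drawing, C9-O7 becomes single, C9-O6 becomes a double bond and C8-C1 becomes double. No second reagent stands on the left of the arrow. H1 leaves C1, a methyl carbon of the tert-butyl group, and bonds to O7 of the same molecule.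

Which groups sit next to the reacting atoms? C8 carries two methyl groups besides C1. C9 is bonded to O6, O7 and a nitrogen, and that nitrogen bears a dimethylphenyl ring and a fused ring system.

Where does H1 stand at the transition state, and how far apart are O6 and C8? The saddle point shows lengths of 1.41 Å for O7-H1 and 2.19 Å for O6-C8 and 1.25 Å for C1-H1. The reactant has O6-C8 at 1.47 Å at the start of the path and C1-H1 at 1.09 Å at the path's start. The product has an O7-H1 separation of 0.98 Å at the path's end.

How strongly are these atoms bonded at the saddle point? The bond orders are of Wiberg's kind, from GFN2-xTB. Around H1, the saddle point has a C1-H1 bond order of 0.55 at the transition state and an O7-H1 bond order of 0.27. The carbon-oxygen bond that breaks has an O6-C8 bond order of 0.21.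

What of the three bonds whose order changes between the drawings? They show a C9-O7 bond order of 1.35, a C9-O6 bond order of 1.44 and a C8-C1 bond order of 1.35.

What is the barrier? Behind the structures and energies stands OrbMol v2 (a neural network potential). The potential stands in for ωB97M-V with def2-TZVPD. A small network trained on related steps at the potential's target DFT level corrected each electronic energy. Barriers count from the path's first minimum, in gas-phase electronic energy. The reactant faces a 41.5 kcal/mol barrier. A single starting conformer underlies the barrier.

Where does the step finish? The two products come with a 10.6 kcal/mol reaction energy, from one end of the path to the other, where the products remain together as one complex. Electronic energies contain no zero-point energy, and a hydrogen moves in this step.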